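Every bond stays in place across this step, and start and end carry the same drawing. Each shows a biaryl-type turn through the plane. You asked what these turns cost, and we begin with the structures, reading each one the same way. Energies and geometries come from OrbMol v2 (a neural network potential). For every molecule, find the moving bond, name the ring on each side of it, then look at the ring atoms flanking that bond, for those are the atoms that meet on the way through.

Case A is `O=[c:5]1[nH]c2cnc[cH:1][c:3]2[n:2]1-[c:4]1[cH:6]c(-c2ccc(F)cc2F)nc2[nH]cc[c:8]21`. Its moving bond, N2-C4, joins a ring nitrogen to a ring carbon. N2 sits in a five-membered ring fused to a pyridine ring, and C4 sits in a second pyridine ring, which is fused to a pyrrole ring and carries a difluorophenyl group away from the axis. Next to the axis of case A, C5 bears a carbonyl oxygen, C3 belongs to a fused ring, C6 bears a hydrogen and C8 belongs to a fused ring. Going through the plane brings C3 of case A past C6 and C5 past C8. The angle between the two ring planes of case A goes from about 45° before the turn to 4° at the saddle point and to about 50° after the turn. Where C3 of case A passes C6, H1···H6 closes to 1.67 Å at the transition state.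

Case B is `CC(=O)[NH:10][c:12]1c(=O)[nH]c2ccc(Cl)c[c:14]2[c:15]1-[c:16]1[cH:9]ccc[c:13]1F`. Here the moving bond, C15-C16, has carbon at both ends. C15 belongs to a six-membered ring holding a carbonyl group and a ring nitrogen, and that ring is fused to a benzene ring with a chlorine on it, while C16 belongs to a single benzene ring. N10 carries an acetyl group. Next to the axis of case B, C14 belongs to a fused ring, C12 bears a nitrogen substituent, C9 bears a hydrogen and C13 bears a fluorine. Going through the plane brings C12 of case B past C9 and C14 past C13. At the transition state the angle between the two ring planes of case B comes to 12°; it is about 65° before the turn and about 70° after the turn. Where C12 of case B passes C9, N10···H9 closes to 2.17 Å at the saddle.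

Case C is `O=[c:24]1sn[c:18]([NH:20]c2cccc3ccccc23)[n:23]1-[c:19]1[cH:21]ccc2cccc[c:22]21`. The moving bond, N23-C19, again runs from nitrogen to carbon. N23 sits in a five-membered ring that also holds a sulfur and a second nitrogen, and C19 belongs to a naphthalene unit. N20 links C18 to another naphthalene unit. Next to the axis of case C, C18 bears a nitrogen substituent, C24 bears a carbonyl oxygen, C22 belongs to a fused ring and C21 bears a hydrogen. Going through the plane brings C18 of case C past C21 and C24 past C22. The twist of one ring against the other of case C reads 7° in the transition structure, against about 75° before the turn and about 75° after the turn. Where C18 of case C passes C21, N20···H21 closes to 2.10 Å in the transition structure.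

That gives us three axes with three different sets of neighbours: how do the barriers rank? Now for the energies, all on one footing. The scale is gas-phase electronic energy, from the starting form. The climb begins with a 10.7 kcal/mol barrier for case A. Next on the page stands a 22.4 kcal/mol barrier for case B, and the list ends with a saddle point 30.8 kcal/mol above the start for case C. A single starting conformer stands behind each barrier. The far side of each climb deserves a look too. The end of case A lies at 0.7 kcal/mol against the start, which counts as level. End minus start of case B is 0.4 kcal/mol, too little to call one the lower. The end of case C lies at 0.1 kcal/mol against the start, which counts as level. Each molecule has one computed transition state here, and more may exist. Keep this in view when you read the figures. These molecules differ in more than the groups next to the axis. One note remains on where the figures come from. The potential imitates ωB97M-V with def2-TZVPD. Now we can answer your question in one line. The barriers rise in the order case A, case B, case C.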